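A student asks: what do the two ways of breaking up this molecule have in common, and how high is the barrier on each? Let us begin with the drawing, `CS[C:3](=[S:7])[O:5][C@@H:2](C(F)(F)F)[CH2:8]C=O>>CS[C:3]([SH:7])=[O:5].O=C/[CH:8]=[CH:2]/C(F)(F)F`. Start with the labels. C2 carries the trifluoromethyl group, a hydrogen and O5. Next to it stands C8, which carries the formyl group and two hydrogens, one of them H8. O5 leads on to C3, and C3 bears a methylthio group and the doubly bound S7.

Now read across the arrow. H8-S7 forms, and H8-C8 and C2-O5 break. Along the way, C8-C2 rises to a double bond, O5-C3 rises to a double bond and C3-S7 drops to a single bond. The molecule splits in two. One fragment is `CS[C:3](=[O:5])[SH:7]`, with the former H8 now on S7. The other fragment is an alkene, and here the fork opens: it is `O=C/[CH:8]=[CH:2]/C(F)(F)F` on the E-alkene path and `O=C/[CH:8]=[CH:2]\C(F)(F)F` on the Z-alkene path. The two paths make and break the same bonds and go by the names E-alkene and Z-alkene. On both paths the reacting atoms S7, C3, O5, C2, C8 and H8 form a ring of six atoms at the transition state. Both transition states are also s-trans: the carbonyl group on C8 has its oxygen on the side of its bond to C8 away from the forming double bond C8-C2.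

What should one expect from these structures alone? The forecaster reasoned that H8 and O5 would have to lie roughly eclipsed. It reasoned that the trifluoromethyl group and the formyl group would then be pushed apart on the way to the E-alkene. It reasoned that the same two groups would be pushed toward each other on the way to the Z-alkene. The forecaster thought that the fluorines and the carbonyl oxygen would both bear partial negative charge. It expected an unfavourable contact between them in the Z-alkene transition state, and it expected that contact to carry into the product. The forecaster assumed that the two paths would be electronically equivalent. The forecaster reasoned that the slim formyl group would limit the gap. The forecaster judged that the E-alkene path would have the lower barrier, and it guessed a figure for the gap between the two barriers.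

Unless something else is named, an energy here is an electronic energy at ωB97M-V/def2-TZVP on geometries from B3LYP-D3(BJ)/def2-SVP in the gas phase and a barrier is counted from the reactant at its lowest located minimum. The blind forecast that the E-alkene path would have the lower barrier holds: the barrier in electronic energy above the reactant at its lowest located minimum at ωB97M-V/def2-TZVP//B3LYP-D3(BJ)/def2-SVP in the gas phase on the E-alkene path, 41.7 kcal/mol, is lower than that on the Z-alkene path, 43.9 kcal/mol. As for the size of that difference, the blind forecast of 3.0 kcal/mol for the gap by which the E-alkene path would lie below the other, both barriers taken in electronic energy above the reactant at its lowest located minimum at ωB97M-V/def2-TZVP//B3LYP-D3(BJ)/def2-SVP in the gas phase, came out 0.8 kcal/mol too large, which counts as a hit.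

Set side by side in the calculation, the barrier in electronic energy above the reactant at its lowest located minimum at ωB97M-V/def2-TZVP//B3LYP-D3(BJ)/def2-SVP in the gas phase of the Z-alkene path lies 2.2 kcal/mol above that of the E-alkene path. The E-alkene path is favoured over the Z-alkene path, of the paths computed.

Now look inside the transition states. By bond order is meant the Wiberg bond order in the IAO basis, at B3LYP-D3(BJ)/def2-SVP. Where on the path do the saddle points stand? The transition state is central in both paths. Turning to the E-alkene structure, at the E-alkene transition state, C2-O5 and H8-C8 are about equally far along. And how do the two transition states compare, bond by bond? The two paths are about the same in the mean share of their change in bond order that the three forming and breaking bonds have made, the share of its change in bond order that H8-S7 has made, the share of its change in bond order that H8-C8 has made, the share of its change in bond order that C2-O5 has made and the synchronicity, all at the transition state.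

Now the other end of each path, with the two fragments apart. The reaction energy in electronic energy between the separate, relaxed molecules of the two sides at ωB97M-V/def2-TZVP//B3LYP-D3(BJ)/def2-SVP in the gas phase on the Z-alkene path, 12.3 kcal/mol, is higher than that on the E-alkene path, 9.2 kcal/mol. Finally, for the method that made the geometries, the barrier in electronic energy above the reactant at its lowest located minimum at B3LYP-D3(BJ)/def2-SVP in the gas phase on the E-alkene path, 36.4 kcal/mol, is lower than that on the Z-alkene path, 38.1 kcal/mol.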